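How high is the barrier for the addition of this diazo compound to this alkyne, and how far does that number differ from one level of theory to another?

In the reaction `COC(=O)[C:4](C(C)=O)=[N+:5]=[N-:6].c1coc(C[C:1]#[CH:7])n1>>COC(=O)[C@:4]1(C(C)=O)[N:5]=[N:6][C:1](Cc2ncco2)=[CH:7]1`, two bonds have to be made, C4-C7 and N6-C1, and none is drawn as broken. C4 is the diazo carbon and carries the ester group and the acetyl group. C7 is the terminal alkyne carbon, and C1 is the inner one, joined to the methylene that leads to the oxazole ring. C7-C1 is drawn triple in `C#CCc1ncco1` and double in `COC(=O)[C@@]1(C(C)=O)C=C(Cc2ncco2)N=N1`, C4-N5 goes from double to single, and the new bonds close a five-membered ring. As drawn, from left to right, this step is a 1,3-dipolar cycloaddition of a diazo compound to an alkyne.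

The saddle point and the minima on both sides were optimised at B3LYP-D3(BJ)/def2-SVP in the gas phase, and every other level is a single point on those geometries. What does the dispersion term do to the barrier? What does going to each other level do to it, and how high is the barrier at each? Unless something else is named, barriers are counted from the separated molecules and given in electronic energy, in the gas phase, at B3LYP-D3(BJ)/def2-SVP.

Take the dispersion term on its own: at B3LYP-D3(BJ)/def2-SVP, in electronic energy, the D3(BJ) dispersion term lowers the barrier, counted from the separated molecules, by 9.5 kcal/mol. The level that keeps the basis set comes next: from B3LYP-D3(BJ)/def2-SVP to PBE0-D3(BJ)/def2-SVP//B3LYP-D3(BJ)/def2-SVP the barrier, counted from the separated molecules, moves by 0.7 kcal/mol: the two values count as about the same; both barriers are in electronic energy in the gas phase. Then come two levels that share one basis set. For the first of them, from B3LYP-D3(BJ)/def2-SVP to M06-2X/6-311+G(d,p)//B3LYP-D3(BJ)/def2-SVP the barrier, counted from the separated molecules, rises by 6.0 kcal/mol; both barriers are in electronic energy in the gas phase. For the second, from B3LYP-D3(BJ)/def2-SVP to ωB97X-D/6-311+G(d,p)//B3LYP-D3(BJ)/def2-SVP the barrier, counted from the separated molecules, rises by 6.5 kcal/mol; both barriers are in electronic energy in the gas phase. One level remains, with a basis set of its own: from B3LYP-D3(BJ)/def2-SVP to ωB97M-V/def2-TZVP//B3LYP-D3(BJ)/def2-SVP the barrier, counted from the separated molecules, rises by 5.5 kcal/mol; both barriers are in electronic energy in the gas phase.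

Now the barriers themselves, in the same order. The calculation starts from a barrier of 17.5 kcal/mol in electronic energy above the separated molecules at B3LYP-D3(BJ)/def2-SVP in the gas phase. Next stands a barrier of 27.0 kcal/mol in electronic energy above the separated molecules at B3LYP/def2-SVP//B3LYP-D3(BJ)/def2-SVP in the gas phase. Then comes a barrier of 16.8 kcal/mol in electronic energy above the separated molecules at PBE0-D3(BJ)/def2-SVP//B3LYP-D3(BJ)/def2-SVP in the gas phase. The pair with the shared basis set gives a barrier of 23.5 kcal/mol in electronic energy above the separated molecules at M06-2X/6-311+G(d,p)//B3LYP-D3(BJ)/def2-SVP in the gas phase and a barrier of 24.0 kcal/mol in electronic energy above the separated molecules at ωB97X-D/6-311+G(d,p)//B3LYP-D3(BJ)/def2-SVP in the gas phase. The remaining level gives a barrier of 23.0 kcal/mol in electronic energy above the separated molecules at ωB97M-V/def2-TZVP//B3LYP-D3(BJ)/def2-SVP in the gas phase.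

What reaction energy does each level give for the closed ring, taken in the same order? The series opens with a reaction energy that comes to -40.1 kcal/mol in electronic energy between the separate, relaxed molecules of the two sides at B3LYP-D3(BJ)/def2-SVP in the gas phase. Next stands a reaction energy that comes to -32.4 kcal/mol in electronic energy between the separate, relaxed molecules of the two sides at B3LYP/def2-SVP//B3LYP-D3(BJ)/def2-SVP in the gas phase. Then comes a reaction energy that comes to -48.2 kcal/mol in electronic energy between the separate, relaxed molecules of the two sides at PBE0-D3(BJ)/def2-SVP//B3LYP-D3(BJ)/def2-SVP in the gas phase. The pair with the shared basis set gives a reaction energy that comes to -38.3 kcal/mol in electronic energy between the separate, relaxed molecules of the two sides at M06-2X/6-311+G(d,p)//B3LYP-D3(BJ)/def2-SVP in the gas phase and a reaction energy that comes to -41.7 kcal/mol in electronic energy between the separate, relaxed molecules of the two sides at ωB97X-D/6-311+G(d,p)//B3LYP-D3(BJ)/def2-SVP in the gas phase. The remaining level gives a reaction energy that comes to -41.4 kcal/mol in electronic energy between the separate, relaxed molecules of the two sides at ωB97M-V/def2-TZVP//B3LYP-D3(BJ)/def2-SVP in the gas phase.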